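Notes on this one. In `C/[N:3]=[C:5](C(F)F)/[CH:4]=[C:1](/C)[O:9][C:7](C)=O>>C[N:3](/[C:5](C(F)F)=[CH:4]\[C:1](C)=[O:9])[C:7](C)=O`, N3 carries a methyl group, and C7 is the carbon of an acetyl group, with its own methyl group and a doubly bonded oxygen. As drawn, from left to right, this step is a 1,5-shift of an acyl group from oxygen to nitrogen.

Left side, `C/[N:3]=[C:5](C(F)F)/[CH:4]=[C:1](/C)[O:9][C:7](C)=O`: an open chain with an imine at one end and an enol acetate at the other. N3 is double-bonded to C5, and C5 bears a difluoromethyl group and is singly bonded to C4. C4 has one hydrogen and is double-bonded to C1, and C1 bears a methyl group and O9. O9 links C1 to C7. Right side, `C[N:3](/[C:5](C(F)F)=[CH:4]\[C:1](C)=[O:9])[C:7](C)=O`: an amide nitrogen at one end, with N3 bonded to its methyl group, C5 and C7, and a methyl ketone at the other, with C1 double-bonded to O9. Counting along the chain from O9 through C1, C4 and C5 to N3 gives five atoms. N3-C7 is the new bond, and O9-C7 breaks. C5-C4 rises to a double bond and N3-C5 drops to a single bond. C1-O9 rises to a double bond and C4-C1 drops to a single bond.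

The two levels differ in how the energy is computed, not in the structures: the geometries are those of B3LYP-D3(BJ)/def2-SVP; all energies are electronic energies in the gas phase; each reaction energy is taken between the reactant and the product, each at its lowest located minimum. This step's reaction energy reads -12.7 kcal/mol at B3LYP-D3(BJ)/def2-SVP and -12.0 kcal/mol at B3LYP-D3(BJ)/def2-TZVP: a shift of +0.7 kcal/mol. Over 156 counted steps of this class, the shift has its median at +1.5 kcal/mol; +0.6 kcal/mol to +2.4 kcal/mol holds eight of ten; this step is among those counted and lies inside that span. Given a further step of the class, the class's rule gives that step's reaction energy at B3LYP-D3(BJ)/def2-TZVP as the one at B3LYP-D3(BJ)/def2-SVP plus 1.5 kcal/mol, allowing 0.9 kcal/mol (how far that span reaches from its median); the margin is on the shift between the two levels alone, not on how accurate either level is. For this step the rule yields -12.7 kcal/mol plus 1.5 kcal/mol, that is -11.2 kcal/mol; the value computed at B3LYP-D3(BJ)/def2-TZVP is -12.0 kcal/mol; the difference, 0.8 kcal/mol, is inside the margin.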